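Let us begin at the reactant end of the path, with the two partners as they are drawn. Here is the step: `CCOC(=O)[C:2]#[N+:4][S-:9].CC[C:8]#[C:7]C(=O)OC>>CCOC(=O)[c:2]1[n:4][s:9][c:8](CC)[c:7]1C(=O)OC`. The step drawn here, read from left to right, is a 1,3-dipolar cycloaddition of a nitrile sulfide to an alkyne.

Take the left-hand molecule. Read along it and you find three atoms in a row, C2, N4 and S9, with C2 and S9 at the outer positions. C2 carries the ethyl ester group and is drawn with a triple bond to N4. N4 bears a formal positive charge, and S9 bears a formal negative charge. Now take the right-hand partner, the alkyne. C7 and C8 share a triple bond; C7 carries the methyl ester group and C8 carries an ethyl group.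

Next, look across the arrow. Count the atoms and you will see that everything on the left reappears on the right, and no atom leaves. The product is drawn with a five-membered ring holding one nitrogen and one sulfur. Walk around that ring and you meet C2, N4, S9, C8 and C7, and then C2 again. Two bonds form: C2-C7 and S9-C8. C2-N4 and C7-C8, both drawn as triple bonds on the left, are ring bonds on the right. The two ester groups end up on the neighbouring ring atoms C2 and C7, and the ethyl group sits on C8, bonded to S9.

You need two conventions for what comes next. Energies are given in electronic energy at B3LYP-D3(BJ)/def2-SVP in the gas phase, unless something else is named, and a barrier is counted from the complex of the two partners. By bond order is meant the Wiberg bond order in the IAO basis.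

Keep your eye on C2-C7 and S9-C8, the two new bonds. At 1% of the stretch of the path in which the bonds change the electronic energy at B3LYP-D3(BJ)/def2-SVP in the gas phase is 10.2 kcal/mol above the complex of the two partners, with C2-C7 at 2.64 Å (bond order 0.05), S9-C8 at 2.91 Å (0.08).

Where does the transition state lie? The transition state comes at 21% of the stretch of the path in which the bonds change. Judged by how far the bond changes have come, the transition state is early. The path runs in one stage.

How high is the barrier? The calculation finds a barrier of 13.8 kcal/mol in electronic energy above the complex of the two partners at B3LYP-D3(BJ)/def2-SVP in the gas phase. Beside it stands a barrier of 13.7 kcal/mol in electronic energy above the complex of the two partners at ωB97M-V/def2-TZVP//B3LYP-D3(BJ)/def2-SVP in the gas phase.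

Now go back to C2-C7 and S9-C8 for one more look. At 100% of the stretch of the path in which the bonds change the electronic energy at B3LYP-D3(BJ)/def2-SVP in the gas phase is 56.0 kcal/mol below the complex of the two partners, with C2-C7 at 1.46 Å (bond order 1.17), S9-C8 at 1.80 Å (1.14). At 100% of that stretch the path is not yet at its end: the energy there lies 18.6 kcal/mol above the minimum at the product end of the path. For the step as drawn, you get a reaction energy of -74.6 kcal/mol in electronic energy between the minima at the two ends of the path at B3LYP-D3(BJ)/def2-SVP in the gas phase. On the same geometries the more reliable ωB97M-V/def2-TZVP gives this step a reaction energy of -86.1 kcal/mol.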